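Read the drawing for what sits on the reacting atoms: `COc1cccc([C@H:7]2[CH:5]=[CH:8][CH2:1][CH:6]=[CH:11]2)c1>>COc1cccc(-[c:7]2[cH:5][cH:8][cH:1][cH:6][cH:11]2)c1.[H][H]`. As drawn, from left to right, this step is a loss of dihydrogen from a cyclohexa-1,4-diene to an arene. C7 is a saturated ring carbon that bears H7 and a methoxyphenyl group, with the methoxy group meta to the link between the two rings. Across the six-membered ring stands C1, the other saturated ring carbon, a methylene that bears H1 and one further hydrogen. That further hydrogen carries no label and stays on C1 in the product. C1 has no substituent, so the aryl group at C7 is the one group on the ring beyond its hydrogens. The ring neighbours of C7 are C5 and C11, and the ring neighbours of C1 are C8 and C6. Each of these four atoms bears one hydrogen, and the four hold the two double bonds of the reactant, C5-C8 and C6-C11. C7 and C1 lie three bonds apart around the ring in either direction, through C5 and C8 on one side and through C11 and C6 on the other. Two bonds break, H7-C7 and C1-H1. One bond forms, H7-H1, and this new bond makes the dihydrogen that leaves the ring. Within the ring, C7-C5, C7-C11, C8-C1 and C1-C6 each gain double-bond character, while C5-C8 and C6-C11 go down in bond order. The methoxyphenyl ring and its methoxy group take no part in these changes. What is new in the product is a second benzene ring, joined to the methoxyphenyl ring through C7, which now bears the aryl group and no hydrogen. Counted from the reactant at its lowest located minimum: electronic energies, gas phase, geometries from B3LYP-D3(BJ)/def2-SVP throughout. This step's barrier reads 45.4 kcal/mol at B3LYP-D3(BJ)/def2-SVP and 48.9 kcal/mol at ωB97M-V/def2-TZVP, a move by +3.5 kcal/mol. Its class, 73 steps computed alike, has a median of +3.6 kcal/mol for that change, with eight of ten from +3.2 kcal/mol to +4.0 kcal/mol: this step lies inside that span. What to allow for on a next step of this class computed alike: 0.4 kcal/mol around the barrier at B3LYP-D3(BJ)/def2-SVP with the class's median added, as in eight of ten or more of these steps. For this step the sum is 49.0 kcal/mol and the barrier at ωB97M-V/def2-TZVP 48.9 kcal/mol: 0.1 kcal/mol apart, within the allowance; with nothing added the two barriers lie 3.5 kcal/mol apart; this step is one of the 73 steps counted.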